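Groups at the reacting atoms, read from the drawing: `C[B@H-:7](Cc1ccccc1)[N+:1](C)=[CH2:2]>>C[B:7](Cc1ccccc1)[N:1](C)[CH3:2]`.

The step drawn here, read from left to right, is a hydride shift from boron to carbon in the Lewis adduct of a borane and an imine. The step starts from the Lewis adduct of the borane and the imine, and the B-N bond stays; the saddle point and the path are computed here for that adduct alone, in the gas phase.

On the left, B7 has four partners: a methyl group, a benzyl group, H7 and N1. The drawing gives B7 a formal negative charge and a stereo mark. N1 has the formal positive charge and holds a methyl group, B7 and a double bond to C2. C2 is a methylene end with two hydrogens of its own. The phenyl ring stands one carbon away from B7, on the benzyl methylene. The B7-H7 bond breaks and H7 passes to C2, where the H7-C2 bond forms. C2-N1 drops to a single bond. On the right, C2 is a methyl group with three hydrogens, N1 bears two methyl groups and B7, and B7 has three partners: methyl, benzyl and N1. Both formal charges are gone from the drawing, and the stereo mark at boron with them.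

Every barrier is taken from the reactant at its lowest located minimum; one level serves throughout, B3LYP-D3(BJ)/def2-SVP, and the energies are electronic; no structure was relaxed in a solvent model: each such model acts on the gas-phase geometries as they are. For this step a barrier of 30.3 kcal/mol in the gas phase stands beside one of 31.6 kcal/mol in a conductor-like polarizable continuum model of toluene: a change of +1.3 kcal/mol. Across the 108 steps counted in this class, the barrier shifts by a median of +1.4 kcal/mol, in eight of ten steps by +1.0 kcal/mol to +1.8 kcal/mol; this step, itself counted, lies within that span. With a further step of the class in view, the barrier in the gas phase plus 1.4 kcal/mol serves as the estimate of the one in the conductor-like model of toluene, plus or minus 0.4 kcal/mol, the span's greatest distance from the median; such a margin leaves the continuum model's own error aside. Carried out on this step, the rule gives 30.3 kcal/mol plus 1.4 kcal/mol, that is 31.7 kcal/mol, beside 31.6 kcal/mol computed in the conductor-like model of toluene, and that leaves 0.1 kcal/mol, inside the margin; had nothing been added, 1.3 kcal/mol would lie between the two.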